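The ring of atoms in which the bonds change is the place to start, and the reaction as drawn holds it: `CO[c:1]1[cH:9][cH:5]o[cH:7]1.FC(F)(F)c1cccc([CH:2]=[O:3])c1>>CO[C:1]1=[CH:9][C@H:5]2O[C@@H:7]1[O:3][C@H:2]2c1cccc(C(F)(F)F)c1`. At the saddle point the reacting atoms C5, C9, C1, C7, O3 and C2 form a ring of six atoms, and the transition state is endo. As drawn, from left to right, this step is a hetero-Diels-Alder reaction of a diene with a heterodienophile.

What has to change in that ring? The left-hand molecule with the methoxy group holds a five-membered ring with one oxygen. C1 carries the methoxy group, and C5 and C7 are the two ring carbons bonded to the ring oxygen. In the partner, C2 is the carbonyl carbon, bonded to a benzene ring that bears the trifluoromethyl group, and O3 is its oxygen. C5-C2 forms, and C7-O3 forms. C2-O3 drops to a single bond. C5-C9 drops to a single bond, and so does C1-C7. C9-C1 rises to a double bond. The ring oxygen stays bonded to C5 and C7 in the product.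

Where do the structures of this step come from? The saddle point and the minima on both sides were optimised at B3LYP-D3(BJ)/def2-SVP in the gas phase, the geometry's own level. Every other level named here is a single point on those geometries.

How far does the barrier differ from level to level while those geometries stay as they are? What follows is electronic energy at B3LYP-D3(BJ)/def2-SVP in the gas phase, with each barrier counted from the separated molecules, wherever nothing else is named. Start with a change of basis set alone: in electronic energy in the gas phase, the change from B3LYP-D3(BJ)/def2-SVP to B3LYP-D3(BJ)/6-31G(d)//B3LYP-D3(BJ)/def2-SVP lowers the barrier, counted from the separated molecules, by 1.5 kcal/mol. Now take a new functional and a new basis set: in electronic energy in the gas phase, the change from B3LYP-D3(BJ)/def2-SVP to M06-2X/6-311+G(d,p)//B3LYP-D3(BJ)/def2-SVP moves the barrier, counted from the separated molecules, by 0.6 kcal/mol: the two values count as about the same. Next, with the basis set of the geometry's own level kept and the functional changed, in electronic energy in the gas phase, the change from B3LYP-D3(BJ)/def2-SVP to ωB97X-D/def2-SVP//B3LYP-D3(BJ)/def2-SVP moves the barrier, counted from the separated molecules, by 0.8 kcal/mol: the two values count as about the same. Finally, with that functional and another basis set, in electronic energy in the gas phase, the change from B3LYP-D3(BJ)/def2-SVP to ωB97X-D/def2-TZVP//B3LYP-D3(BJ)/def2-SVP raises the barrier, counted from the separated molecules, by 3.6 kcal/mol.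

How high is the barrier itself at each of these levels? On the geometries optimised at B3LYP-D3(BJ)/def2-SVP, the saddle point's and those of the minima on both sides, the barrier in electronic energy above the separated molecules in the gas phase comes to 22.6 kcal/mol at B3LYP-D3(BJ)/def2-SVP, 21.1 kcal/mol at B3LYP-D3(BJ)/6-31G(d), 23.2 kcal/mol at M06-2X/6-311+G(d,p), 21.5 kcal/mol at M06-2X/6-31G(d), 23.4 kcal/mol at ωB97X-D/def2-SVP and 26.2 kcal/mol at ωB97X-D/def2-TZVP.

And where does the step end, once the product has relaxed? The calculation arrives at a reaction energy of 0.7 kcal/mol in electronic energy between the separate, relaxed molecules of the two sides at B3LYP-D3(BJ)/def2-SVP in the gas phase. Beside it stands a reaction energy of -1.5 kcal/mol in electronic energy between the separate, relaxed molecules of the two sides at B3LYP-D3(BJ)/6-31G(d)//B3LYP-D3(BJ)/def2-SVP in the gas phase. The next two entries are a reaction energy of -3.3 kcal/mol in electronic energy between the separate, relaxed molecules of the two sides at M06-2X/6-311+G(d,p)//B3LYP-D3(BJ)/def2-SVP in the gas phase and a reaction energy of -6.5 kcal/mol in electronic energy between the separate, relaxed molecules of the two sides at M06-2X/6-31G(d)//B3LYP-D3(BJ)/def2-SVP in the gas phase. The remaining two are a reaction energy of -3.9 kcal/mol in electronic energy between the separate, relaxed molecules of the two sides at ωB97X-D/def2-SVP//B3LYP-D3(BJ)/def2-SVP in the gas phase and a reaction energy of 0.3 kcal/mol in electronic energy between the separate, relaxed molecules of the two sides at ωB97X-D/def2-TZVP//B3LYP-D3(BJ)/def2-SVP in the gas phase. Outside that comparison, ωB97M-V/def2-TZVP, which benchmarks usually find more accurate, gives this step a reaction energy of -3.8 kcal/mol on the same geometries. In electronic energy the step is therefore downhill, not uphill.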